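`C[N+:9](C)([CH2:1][CH3:2])[CH-:4][c:3]1ccc(Cl)cc1`

The bonds to be made and broken are H2-C4, H2-C2 and C1-N9, in this reaction: `C[N+:9](C)([CH2:1][CH3:2])[CH-:4][c:3]1ccc(Cl)cc1>>[CH2:2]=[CH2:1].C[N:9](C)[CH2:4][c:3]1ccc(Cl)cc1`. The step drawn here, read from left to right, is an alpha',beta elimination of a free ammonium ylide over five centres, the ylide carbon taking the beta hydrogen, giving an alkene and a tertiary amine. What are you looking at on the left? A single molecule, `[CH3:2][CH2:1][N+:9](C)(C)[CH-:4][c:3]1ccc(Cl)cc1`. N9 carries a formal positive charge and bears four carbons: two methyl groups, C1 of an ethyl group, and C4. C4 carries the formal negative charge, and it bears one hydrogen and C3. C3 belongs to a benzene ring, with chlorine para to it. And the ethyl group? C1 is its methylene end, bound to N9; C2 is its methyl end, and H2 is one of the three hydrogens on C2. Which way does each bond go? H2-C4 forms, H2-C2 and C1-N9 break, and C2-C1 rises to a double bond. What do you have on the right? Two molecules: ethene, `[CH2:2]=[CH2:1]`, and the tertiary amine `C[N:9](C)[CH2:4][c:3]1ccc(Cl)cc1`, where C4 now bears two hydrogens, the former H2 among them, and N9 bears three carbons and no formal charge. In this class one molecule passes through the saddle point; its barriers here are measured from the reactant at its lowest located minimum, at B3LYP-D3(BJ)/def2-SVP, gas phase, on that level's own geometries and harmonic frequencies. Zero-point energy is what a molecule's vibrations keep at absolute zero; a barrier takes in its change from starting point to saddle point. With zero-point energy the barrier of this step reads 5.4 kcal/mol, in electronic energy 8.8 kcal/mol: they differ by the correction, -3.4 kcal/mol. Among 35 steps of this class the correction runs from -4.0 kcal/mol to -1.6 kcal/mol in four cases of five, with -3.2 kcal/mol as its median; the step told here lies inside that range. Take 3.2 kcal/mol off a further step's electronic barrier to estimate its barrier with zero-point energy; of the class's counted steps at least four in five lay within the margin, 1.6 kcal/mol. Checked on this step itself: 5.6 kcal/mol from the rule, 5.4 kcal/mol from the calculation, a distance of 0.2 kcal/mol, inside the margin. On the same geometries the more reliable ωB97M-V/def2-TZVP gives this step an electronic barrier of 18.7 kcal/mol.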